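The bonds that have to be made and broken come first, and they are read off the reaction as drawn, `COC(=O)Cc1cc[n:9]cc1.[CH2:8]1[O:5][O:1]1>>COC(=O)Cc1cc[n+:9]([O-:5])cc1.[CH2:8]=[O:1]`. N9-O5 forms, O5-O1 breaks and O5-C8 breaks, while O1-C8 rises to a double bond. The dioxirane `[CH2:8]1[O:5][O:1]1` is a three-membered ring. O1 and C8 remain joined in `C=O`, and in the product N9 carries a positive formal charge and O5 a negative one. As drawn, from left to right, this step is an oxidation of a pyridine at nitrogen to its N-oxide by a dioxirane.

A sceptic stops here and asks what "the barrier" means for this one saddle point. What kind of energy is meant? Counted from which zero? At which level? Each of these has to be pinned down before a figure is worth anything. What follows is electronic energy at ωB97M-V/def2-TZVP on geometries from B3LYP-D3(BJ)/def2-SVP in the gas phase, with each barrier counted from the separated molecules, wherever nothing else is named. Taken from the separated molecules, the saddle point carries a barrier that comes to 20.3 kcal/mol above the separated molecules, in electronic energy at ωB97M-V/def2-TZVP//B3LYP-D3(BJ)/def2-SVP in the gas phase.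

That count starts with the two molecules apart. The path itself begins at the complex of the two partners, a minimum of its own. Taken from that minimum, the same saddle point carries a barrier that comes to 24.6 kcal/mol above the complex of the two partners, in electronic energy at ωB97M-V/def2-TZVP//B3LYP-D3(BJ)/def2-SVP in the gas phase. How far apart do the two zeros lie where the geometries were obtained? There the separated molecules give a barrier that comes to 9.5 kcal/mol above the separated molecules, in electronic energy at B3LYP-D3(BJ)/def2-SVP in the gas phase. Counted from the complex of the two partners the barrier in electronic energy at B3LYP-D3(BJ)/def2-SVP in the gas phase is 6.5 kcal/mol higher than counted from the separated molecules. The depth of the complex is no sharp number here: in a double-zeta basis close partners borrow each other's basis functions, and that lowers both the complex and the transition state by a few kcal/mol against the separated molecules.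

That leaves the level itself. The structures stay fixed from here on, and only the energy evaluated on them changes. What does each method make of one and the same saddle point? Level after level on the same structures (the saddle point and the minima on both sides, from B3LYP-D3(BJ)/def2-SVP), the barrier in electronic energy above the separated molecules in the gas phase reads 9.5 kcal/mol at B3LYP-D3(BJ)/def2-SVP, 23.5 kcal/mol at M06-2X/6-31G(d), 15.8 kcal/mol at ωB97X-D/6-311+G(d,p), 19.2 kcal/mol at ωB97X-D/def2-TZVP and 20.3 kcal/mol at ωB97M-V/def2-TZVP. A sceptic also wants each gap measured against one fixed reference. Take the levels in turn. With B3LYP-D3(BJ)/def2-SVP as the reference, M06-2X/6-31G(d)//B3LYP-D3(BJ)/def2-SVP gives a barrier, counted from the separated molecules, that is 14.0 kcal/mol higher, in electronic energy in the gas phase. Next, with B3LYP-D3(BJ)/def2-SVP as the reference, ωB97X-D/6-311+G(d,p)//B3LYP-D3(BJ)/def2-SVP gives a barrier, counted from the separated molecules, that is 6.3 kcal/mol higher, in electronic energy in the gas phase. And for the remaining one, with B3LYP-D3(BJ)/def2-SVP as the reference, ωB97X-D/def2-TZVP//B3LYP-D3(BJ)/def2-SVP gives a barrier, counted from the separated molecules, that is 9.7 kcal/mol higher, in electronic energy in the gas phase.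

Where does the step lead once the saddle point is passed? The product side holds the N-oxide `COC(=O)Cc1cc[n+]([O-])cc1` beside the carbonyl molecule. The path shows a -37.0 kcal/mol reaction energy between the minima at the two ends of the path, in electronic energy at B3LYP-D3(BJ)/def2-SVP in the gas phase. The step has a -30.2 kcal/mol reaction energy between the minima at the two ends of the path, in electronic energy at ωB97M-V/def2-TZVP//B3LYP-D3(BJ)/def2-SVP in the gas phase.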